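Question: how does `N#CCNC=O` fragment into `C=N` and `[C-]#[N+]C=O`, in what sequence do the bonds change, and how high is the barrier?

The labelled reaction is `O=[CH:5][NH:7][CH2:2][C:9]#[N:6]>>[NH:7]=[CH2:2].O=[CH:5][N+:6]#[C-:9]`. In the reactant the nitrogen N7 carries a hydrogen and sits between two carbons. On one side is the formyl carbon C5, which bears the carbonyl oxygen and a hydrogen. On the other side is the methylene carbon C2, which carries the cyano group made of C9 and N6. The products show what has to happen. C5-N6 forms, so the formyl group ends up on the nitrogen of the former cyano group. C2-C9 breaks, and C5-N7 breaks. N7-C2 rises to a double bond, which leaves the imine as a separate molecule. The reacting atoms C5, N7, C2, C9 and N6 form a ring of five atoms at the transition state.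

What would one expect from the structures alone? The forecaster reasoned that a formyl transfer through so small a ring would be costly. It reasoned that the products should offer no stabilisation, and that the gas phase would not help any charge separation. A large barrier was therefore expected. On the sequence, the forecaster judged the carbonyl carbon to be the natural electrophile, so it expected the nitrile nitrogen to begin bonding to C5 at the outset. The forecaster pictured C5 bridging the two nitrogens, and it expected the amide bond to let go only once the new bond had developed. The skeletal carbon-carbon cleavage should then come at the end, driven by the lone pair on N7. The forecaster inferred that a single transition state would be followed by a descent in two distinguishable stages. With C5 expected midway between the nitrogens at the saddle, the transition state should be central.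

Two conventions are needed for the walk along the path: barriers are counted from the minimum at the reactant end of the path; unless something else is named they are given in electronic energy, in the gas phase, at B3LYP-D3(BJ)/def2-SVP, and bond orders are Wiberg bond orders in the IAO basis.

The place to look near the start is the link between the methylene carbon and the cyano carbon, set against what the formyl carbon holds to either nitrogen: at 25% of the stretch of the path in which the bonds change the electronic energy at B3LYP-D3(BJ)/def2-SVP in the gas phase is 64.2 kcal/mol above the minimum at the reactant end of the path, with C5-N6 at 2.52 Å (bond order 0.03), C2-C9 at 2.17 Å (0.55), C5-N7 at 1.44 Å (0.97). On the sequence: the blind forecast that C5-N6 would change before C2-C9 along the path does not hold: along the path C5-N6 lags behind C2-C9. The links from the formyl carbon to either nitrogen are the next thing to ask about, and along the path C5-N6 and C5-N7 change together.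

What remains is to see where the cyano fragment and the formyl carbon stand at the top of the path: at 54% of the stretch of the path in which the bonds change the electronic energy at B3LYP-D3(BJ)/def2-SVP in the gas phase is 82.4 kcal/mol above the minimum at the reactant end of the path, with C5-N6 at 2.09 Å (bond order 0.29), C2-C9 at 2.77 Å (0.08), C5-N7 at 1.56 Å (0.77). At the saddle C5 is thus still closer to N7 than to N6, not midway between them as the forecaster expected. On the position of the saddle: the blind forecast that the transition state would be central holds: judged by how far the bond changes have come, the transition state is central. On the shape of the path: the forecast that the path would run in two stages does not hold: the path has a single stage.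

For the height of the climb the calculation gives a barrier of 82.4 kcal/mol in electronic energy above the minimum at the reactant end of the path at B3LYP-D3(BJ)/def2-SVP in the gas phase. A single-point energy on the same geometries gives a barrier of 78.3 kcal/mol in electronic energy above the minimum at the reactant end of the path at ωB97M-V/def2-TZVP//B3LYP-D3(BJ)/def2-SVP in the gas phase. On the height: the blind forecast of 65.0 kcal/mol for the barrier in electronic energy above the minimum at the reactant end of the path at B3LYP-D3(BJ)/def2-SVP in the gas phase came out 17.4 kcal/mol too low.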